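In the reaction `Br[C:3]#[N+:4][O-:1].COB(OC)[C:8]#[CH:7]>>COB(OC)[c:8]1[o:1][n:4][c:3](Br)[cH:7]1`, a bromine atom sits on C3, and C3 is bonded to N4, which in turn carries O1. On the other molecule a boron atom with two methoxy groups sits on C8, and the neighbouring C7 bears a hydrogen atom. As drawn, from left to right, this step is a 1,3-dipolar cycloaddition of a nitrile oxide to an alkyne. Partner A is `[O-:1][N+:4]#[C:3]Br`, which bears O1, C3 and N4, and partner B is `[CH:7]#[C:8]B(OC)OC`, which bears C7 and C8. Two bonds form, C3-C7 and O1-C8, and they join the two molecules. The product is a five-membered ring of three carbons, one nitrogen and one oxygen. Bromine stays on C3 and the boron group stays on C8. Throughout, the charges are IAO charges and the bond orders are of Wiberg's kind, in the IAO basis, at B3LYP-D3(BJ)/def2-SVP.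

The forecaster reasoned that C3-C7 should be the shorter forming bond at the transition state. It reasoned that the orbital match should favour early growth of C3-C7. It expected O1-C8 to lag because the boron group would hinder approach at C8. The forecaster concluded that C3-C7 would stand further along than O1-C8. From the structures one would expect bromine to make the dipole more electrophilic. The forecaster judged that the boron group would act as a mild acceptor. It mistook the alkyne terminus C7 for the nucleophilic end, though a π acceptor on C8 makes C7 the electrophilic one, and reasoned that the supposed match of an electrophilic dipole carbon with that terminus should keep the barrier in the ordinary range.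

The geometry of the saddle point comes first. The optimised transition state has 2.21 Å for C3-C7 and 2.55 Å for O1-C8 at the transition state. The forecast of 2.25 Å for C3-C7 came out 0.04 Å too long, which counts as a hit. On the oxygen side, the forecast of 2.45 Å for O1-C8 came out 0.10 Å too short, which counts as a hit. How far has each forming bond come there? The optimised structure carries a bond order of 0.26 for C3-C7 and a bond order of 0.14 for O1-C8. Counted over the whole path, C3-C7 stands at 20% of its change in bond order, and O1-C8 stands at 12% of its change in bond order. The transition state is early. Along the path O1-C8 lags behind C3-C7, and along the path the bonds change in one stage. On the sequence of the two bonds at that point, the blind forecast that C3-C7 would be further along than O1-C8 at the transition state has the numbers leaning in its favour: they put C3-C7 ahead, though not by enough on every measure for a firm call.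

For the energetics, energies are given in electronic energy at ωB97M-V/def2-TZVP//B3LYP-D3(BJ)/def2-SVP in the gas phase and a barrier is counted from the separated molecules, unless something else is named. What does it cost to bend each partner into its shape at the saddle point? The electronic distortion energy of partner A at B3LYP-D3(BJ)/def2-SVP in the gas phase, 12.4 kcal/mol, is larger than that of partner B, 3.3 kcal/mol. Against that cost stands an electronic interaction energy of -12.5 kcal/mol between the two distorted partners at the transition state at B3LYP-D3(BJ)/def2-SVP in the gas phase. How high, then, is the climb? The calculation arrives at a barrier that comes to 8.6 kcal/mol above the separated molecules, in electronic energy at ωB97M-V/def2-TZVP//B3LYP-D3(BJ)/def2-SVP in the gas phase. The blind forecast of 14.0 kcal/mol for the barrier in electronic energy above the separated molecules at ωB97M-V/def2-TZVP//B3LYP-D3(BJ)/def2-SVP in the gas phase came out 5.4 kcal/mol too high. Where does the step end? It closes with a reaction energy of -88.6 kcal/mol between the separate, relaxed molecules of the two sides, in electronic energy at ωB97M-V/def2-TZVP//B3LYP-D3(BJ)/def2-SVP in the gas phase.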